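The step under discussion is `COC[C:2]#[N+:7][S-:3].C[C:1](C)=[N:4]C(F)(F)F>>COC[C:2]1=[N:7][S:3][N:4](C(F)(F)F)[C:1]1(C)C`. In the structures as drawn, C2 carries a methoxymethyl group and stands in a triple bond to N7, which is bonded to S3. C1 carries two methyl groups and stands in a double bond to N4, and N4 carries a trifluoromethyl group. As drawn, from left to right, this step is a 1,3-dipolar cycloaddition of a nitrile sulfide to an imine. This way round is one of two ways in which these two partners could add; calculation alone does not settle which way such partners take in an experiment. Partner A is `COC[C:2]#[N+:7][S-:3]`, which bears C2, S3 and N7, and partner B is `C[C:1](C)=[N:4]C(F)(F)F`, which bears C1 and N4.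

Two bonds form, C2-C1 and S3-N4. C1-N4 drops to a single bond, and C2-N7 is drawn triple on the left and double on the right. The product holds a five-membered ring. From the drawing alone, several matters stay open. How far have the new bonds come at the transition state? Which partner gives electrons to the other? What does it cost to bend each partner into shape, and how high is the resulting barrier?

Bond orders are Wiberg bond orders in the IAO basis and charges are IAO charges, at B3LYP-D3(BJ)/def2-SVP. The saddle point has a single imaginary frequency of 407i cm-1 and lengths of 2.07 Å for C2-C1 and 2.56 Å for S3-N4 at the transition state. The closed ring of the product has C2-C1 measuring 1.55 Å at the product end of the path and S3-N4 measuring 1.77 Å. In bond order, the bond order of C2-C1 at the transition state, 0.39, is larger than that of S3-N4, 0.27. The two multiple bonds of the partners show a bond order of 2.05 for C2-N7 at the transition state and a bond order of 1.45 for C1-N4. As for progress, C2-C1 has covered 42% of the way to its product bond order, and S3-N4 has covered 30% of the way to its product bond order. The two forming bonds have made 36% of their change in bond order on average. Placed on the path, the transition state is early. Does anything stand between the two ends? The path runs in one stage. How is the stretching shared in the motion across the saddle? Of the stretching of the two forming bonds in the imaginary mode, C2-C1 makes up 86%, and of the stretching of the two forming bonds in the imaginary mode, S3-N4 makes up 14%.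

Now the electrons. Partner A has given up 0.17 e of charge at the transition state, and partner B has taken up 0.17 e of charge at the transition state. S3, the terminal atom of partner A, has a charge of -0.10 e on S3 at the reactant end of the path and a charge of 0.21 e on S3 at the transition state.

Energies enter from here on: unless something else is named, an energy here is an electronic energy at PBE0-D3(BJ)/def2-TZVP on geometries from B3LYP-D3(BJ)/def2-SVP in the gas phase and a barrier is counted from the complex of the two partners. The frontier orbitals offer two pairings across the partners, and A gap of 4.7 eV from the HOMO of partner A to the LUMO of partner B at B3LYP-D3(BJ)/def2-SVP stands beside a gap of 6.9 eV from the HOMO of partner B to the LUMO of partner A at B3LYP-D3(BJ)/def2-SVP. Turning to the cost of bending the partners, the 20.7 kcal/mol of electronic energy to distort partner A, the 12.1 kcal/mol of electronic energy to distort partner B and the electronic interaction energy of -23.2 kcal/mol between them add up to the barrier of 9.6 kcal/mol in electronic energy above the separated molecules at B3LYP-D3(BJ)/def2-SVP in the gas phase. The climb itself comes out as a barrier that comes to 19.4 kcal/mol above the complex of the two partners, in electronic energy at PBE0-D3(BJ)/def2-TZVP//B3LYP-D3(BJ)/def2-SVP in the gas phase. Where does the step end? The path closes with a reaction energy of -26.5 kcal/mol between the minima at the two ends of the path, in electronic energy at PBE0-D3(BJ)/def2-TZVP//B3LYP-D3(BJ)/def2-SVP in the gas phase.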